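What sits on and next to the reacting atoms of `C[C@H:4]1[CH:6]=[C:8](F)[CH2:1][O:2][C:5]1=O>>C/[CH:4]=[CH:6]/[C:8](F)=[CH2:1].O=[C:5]=[O:2]`?

C4 carries a methyl group and one hydrogen, and it is the stereocentre of the reactant. Its neighbour C5 is the carbonyl carbon of the ring ester group, bonded to O2. C1 is a methylene carbon between O2 and C8, and C8 carries the fluorine on the C6-C8 double bond.

As drawn, from left to right, this step is a retro-hetero-Diels-Alder loss of carbon dioxide from a 3,6-dihydro-2-pyranone to a diene.

Which bonds are lost? C4-C5 breaks and C1-O2 breaks, and the six-membered ring of the reactant comes apart into two molecules.

What becomes of the bonds between? C4-C6 rises to a double bond, C8-C1 rises to a double bond, and C6-C8 drops to a single bond. O2-C5 rises to a double bond.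

What are the two products? C5 leaves with O2 and the carbonyl oxygen as `O=C=O`. C1, C8, C6 and C4 remain as the diene `[CH2:1]=[C:8](F)/[CH:6]=[CH:4]/C`, drawn trans at C4-C6.

Barriers are heights above the reactant at its lowest located minimum; the level is B3LYP-D3(BJ)/def2-SVP throughout, and the kind of energy is electronic; a solvent model enters by single points alone, on the geometries optimised in the gas phase. For this step a barrier of 40.9 kcal/mol in the gas phase stands beside one of 39.7 kcal/mol in a conductor-like polarizable continuum model of toluene: a change of -1.2 kcal/mol. Across the 493 steps counted in this class, a median shift of -1.2 kcal/mol is found, and a span of -2.2 kcal/mol to -0.4 kcal/mol for eight of ten; this step, itself counted, lies within that span. With a further step of the class in view, the barrier in the gas phase less 1.2 kcal/mol serves as the estimate of the one in the conductor-like model of toluene, plus or minus 1.0 kcal/mol, the span's greatest distance from the median; the margin takes up the spread of the shift: how near a continuum model comes to a real solvent is another matter; with 1.0 kcal/mol of margin on 1.2 kcal/mol, eight cases of ten share the sign of the shift, while its size runs from -2.2 kcal/mol to -0.4 kcal/mol. Put to this step, the rule gives 40.9 kcal/mol less 1.2 kcal/mol, or 39.7 kcal/mol: to the tenth the barrier computed in the conductor-like model of toluene; without the 1.2 kcal/mol of the rule the gap is 1.2 kcal/mol.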